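In `CO[C:8](C)=[C:3]=O.C1C[CH:5]=[CH:2]1>>CO[C@:8]1(C)[C:3](=O)[C@H:2]2CC[C@@H:5]12`, C8 bears a methoxy group and a methyl group and is doubly bonded to C3, while C3 is doubly bonded to an oxygen atom and carries no further substituent. As drawn, from left to right, this step is a [2+2] cycloaddition of a ketene with an alkene to a cyclobutanone. The ketene therefore has a cumulated chain of carbon, carbon and oxygen, and neither of its two reacting carbon atoms bears hydrogen. The alkene partner is cyclobutene: C5 and C2 are joined by the double bond, each bears one hydrogen atom, and each is bonded to a methylene group of the ring. These two methylene groups are bonded to each other, which completes a ring of four carbon atoms. The alkene is symmetric as drawn, so pairing C8 with C5 and C3 with C2 leads to a single constitution. Two bonds form between the molecules. C8-C5 forms between the ketene carbon that bears the methoxy and methyl groups and one alkene carbon. C3-C2 forms between the central ketene carbon and the other alkene carbon. C8-C3 drops to a single bond. C2-C5 drops to a single bond. The double bond from C3 to oxygen stays as it is in the drawn product. What is new in the product is a four-membered ring of C8, C3, C2 and C5, which shares the C2-C5 bond with the ring of the former cyclobutene and gives a bicyclic skeleton of six carbon atoms. C8 now bears the methoxy group, the methyl group, C3 and C5; C3 is a ketone carbon bonded to C8 and C2; C2 and C5 each retain one hydrogen atom and one methylene neighbour. The drawn product specifies the configuration at C8, C2 and C5. In this class two molecules meet at the saddle point; level, geometries and harmonic frequencies: B3LYP-D3(BJ)/def2-SVP; ideal gases, 298.15 K, 1 atm each; barriers count from the separated molecules. The Gibbs free energy of activation is the electronic barrier plus the changes in zero-point energy and thermal enthalpy, plus the entropy term, which is minus the temperature times the change in entropy. In electronic energy 3.8 kcal/mol, in free energy 18.2 kcal/mol: this reaction's correction comes to +14.4 kcal/mol. Two molecules become one unit at the saddle point, so free motion turns into vibration: the entropy term alone comes to +13.9 kcal/mol. 86 reactions counted for the class: a median correction of +14.1 kcal/mol, four in five between +12.9 kcal/mol and +14.9 kcal/mol; here it lies inside that range. For a further reaction of the class: its electronic barrier plus 14.1 kcal/mol, margin 1.2 kcal/mol: enough in at least four of five counted reactions. Here: 3.8 kcal/mol plus 14.1 kcal/mol makes 17.9 kcal/mol, against 18.2 kcal/mol computed: 0.3 kcal/mol apart, inside the margin.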